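`C[C:7]#[N+:5][CH-:1][C:3](Oc1ccccc1)=[CH2:6]>>C[C:7]1=[N:5][CH:1]=[C:3](Oc2ccccc2)[CH2:6]1`

`COC(=O)C[C:3](=[CH2:6])[CH-:1][N+:5]#[C:7]C>>COC(=O)C[C:3]1=[CH:1][N:5]=[C:7](C)[CH2:6]1`

As drawn, from left to right, either reaction is a 1,5-electrocyclisation of a C-vinyl nitrile ylide.

The single change between the two structures lies on C3, which bears a phenoxy group in the phenoxy member and a (methoxycarbonyl)methyl group in the (methoxycarbonyl)methyl member. Everything else in the two drawings is the same. Each reactant has an open chain of C7, N5, C1, C3 and C6, with a methyl group on C7. C7 is triply bonded to N5, which carries a formal positive charge; C1 bears one hydrogen and a formal negative charge; C3 is doubly bonded to C6, a terminal methylene carbon. In both reactions the two ends of the chain meet: C7-C6 forms, and no bond is drawn as breaking. In the same step C3-C6 drops to a single bond, C1-C3 rises to a double bond, and C7-N5 drops to a double bond. C3 is not an end of the new bond; it stands next to C6, one of the two atoms joined. In the phenoxy member an oxygen atom is attached to C3, while in the (methoxycarbonyl)methyl member one methylene carbon separates the ester group from C3. Each product is a neutral five-membered ring of these same five atoms, with C6 as a ring methylene.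

Gaps of 1.0 kcal/mol or less are left uncalled; the numbers compared are barriers at B3LYP-D3(BJ)/def2-SVP in the gas phase; the zero of both barriers is the reactant at its lowest located minimum; no structure is optimised anew for the other kind of energy: geometries and harmonic frequencies are those of B3LYP-D3(BJ)/def2-SVP; 298.15 K and 1 atm, ideal gas, are the conditions of the free energies. In electronic energy, the phenoxy member has a barrier of 13.6 kcal/mol and the (methoxycarbonyl)methyl member one of 15.1 kcal/mol: the two lie 1.5 kcal/mol apart, and the phenoxy member has the lower barrier. The barriers in free energy are 15.0 kcal/mol for the phenoxy member and 13.7 kcal/mol for the (methoxycarbonyl)methyl member; the (methoxycarbonyl)methyl member's is the lower by 1.3 kcal/mol. The barriers move by +1.4 kcal/mol for the phenoxy member and by -1.4 kcal/mol for the (methoxycarbonyl)methyl member between electronic energy and free energy; the (methoxycarbonyl)methyl member's barrier less the phenoxy member's makes a gap of +1.5 kcal/mol before the change and of -1.3 kcal/mol after, a move of 2.8 kcal/mol. Across 112 counted pairs of 98 reactions in this class, a barrier's move has a median size of 0.8 kcal/mol, a gap's move one of 0.4 kcal/mol, and eight of ten gaps move by no more than 1.1 kcal/mol; counted over the 57 pairs whose gap is called in electronic energy: the same order in free energy in 43, the other order in 1, too close to call in 13; this pair is one of those counted. When a further pair of the class is taken up, carry the gap over from electronic energy to free energy unchanged and allow 1.1 kcal/mol, which covers eight cases of ten; the barriers themselves move at least twice as far: 0.8 kcal/mol in the median against 0.4 kcal/mol; these numbers leave aside how near the harmonic treatment comes to the truth. This pair's gap moves by 2.8 kcal/mol, beyond the 1.1 kcal/mol that eight of ten keep; the phenoxy member has the lower barrier in electronic energy and the (methoxycarbonyl)methyl member in free energy: the order turns.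

How often such an estimate holds was counted on some computed cases of the class; for further cases it may hold less often.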